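The reactant end of the path holds two molecules, and the reaction as drawn is `CC[CH:5]=[N+:9]=[N-:7].C[C:6]#[C:1]CO>>CC[C@H:5]1[N:9]=[N:7][C:1](CO)=[C:6]1C`. On the left, C5 carries an ethyl group and one hydrogen and is joined by a double bond to N9, the central nitrogen, with its formal positive charge. N9 is joined in turn by a double bond to N7, the terminal nitrogen, which has a formal negative charge. In the second molecule, C6 and C1 share a triple bond; C6 bears a methyl group and C1 a hydroxymethyl group. At this end C5 and C6 have no bond between them, and N7 and C1 have none either.

The step drawn here, read from left to right, is a 1,3-dipolar cycloaddition of a diazo compound to an alkyne.

Read from the drawing, two bonds form: C5-C6 and N7-C1. C5-N9 drops to a single bond, and C6-C1 drops to a double bond. The product as drawn holds a five-membered ring. Its atoms run from C5 through N9, N7, C1 and C6 back to C5, with a double bond between N9 and N7 and another between C1 and C6. C5 is drawn as a stereocentre, with its ethyl group and its hydrogen; the methyl group stays on C6 and the hydroxymethyl group on C1.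

The drawing gives the connections alone. The height of the path and the place of its transition state have to come from the calculation. In what comes, unless something else is named, barriers are counted from the complex of the two partners and given in electronic energy, in the gas phase, at B3LYP-D3(BJ)/def2-SVP. Throughout, bond orders are Wiberg bond orders in the IAO basis. The path has a single stage.

Where on the path does the transition state lie? The transition state comes at 31% of the stretch of the path in which the bonds change. The bonds to look at are C5-C6 and N7-C1. 31% of the way along the stretch of the path in which the bonds change, the electronic energy at B3LYP-D3(BJ)/def2-SVP in the gas phase lies 19.3 kcal/mol above the complex of the two partners; C5-C6 measures 2.25 Å (bond order 0.30), N7-C1 measures 2.38 Å (0.23).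

How high is the barrier? The calculation gives a barrier of 19.3 kcal/mol in electronic energy above the complex of the two partners at B3LYP-D3(BJ)/def2-SVP in the gas phase, and beside it stands a barrier of 20.6 kcal/mol in electronic energy above the complex of the two partners at ωB97M-V/def2-TZVP//B3LYP-D3(BJ)/def2-SVP in the gas phase.

How far have the bond changes come at the transition state? Judged by how far the bond changes have come at the transition state, 26% on average (under 40% early, over 60% late), the transition state is early; the per cent of the stretch says where it lies on the way, which is another measure.

What do C5-C6 and N7-C1 measure past the barrier? 77% of the way along the stretch of the path in which the bonds change, the electronic energy at B3LYP-D3(BJ)/def2-SVP in the gas phase lies 15.8 kcal/mol below the complex of the two partners; C5-C6 measures 1.68 Å (bond order 0.90), N7-C1 measures 1.86 Å (0.77). At 77% of that stretch the path is not yet at its end: the energy there lies 33.3 kcal/mol above the minimum at the product end of the path. The step has a reaction energy that comes to -49.1 kcal/mol in electronic energy between the minima at the two ends of the path at B3LYP-D3(BJ)/def2-SVP in the gas phase.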